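A: The forecaster saw two drawn structures, `C=[C:3](N)[NH:5][CH:8]=[CH2:2]` and `[H]/[N:5]=[CH:8]/[CH2:2][C:3](=C)N`, the list of bonds that change, and the method. It saw no geometry of the saddle point and no energy.

B: What do the drawings themselves say?

A: In the reactant N5 is bonded to C3 and to C8, and C8 is doubly bonded to C2. In the product C3 is bonded to C2. Between the two pictures C3-C2 forms and N5-C3 breaks. N5-C8 rises to a double bond, and C8-C2 drops to a single bond. C3, N5, C8 and C2 make a ring of four atoms at the saddle point.

B: How did the forecaster reason toward a barrier?

A: The forecaster argued that a shift of a carbon through a four-centre arrangement is orbitally disfavoured. It reasoned that the transition state would have to take on charge separation. The forecaster pictured the amino group on C3 supporting positive character there, while N5 was expected to keep its lone pair and turn imine-like. It thought that this polarisation should make the step easier than a plain hydrocarbon shift. It also expected the four-membered ring and the bending of the enamine out of conjugation to cost energy.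

B: And the look of the transition state?

A: The forecaster judged from bond counting that the two sides would be close in energy. With so weak a bias it expected a central transition state. For the lengths it expected the forming carbon-carbon contact to be the longer of the two. The forecaster reasoned that a carbon-nitrogen bond is intrinsically shorter and that C3 would retain overlap with N5.

B: Now the geometry.

A: The calculation gives lengths of 1.89 Å for C3-C2 and 1.67 Å for N5-C3 at the transition state.

B: How far has each bond changed there?

A: A word on the measures: the bond orders are of Wiberg's kind, in the IAO basis and the charges are IAO charges, at B3LYP-D3(BJ)/def2-SVP on the data set's geometries. On the forming and the breaking bond: C3-C2 has made 61% of its change in bond order at the transition state, and N5-C3 has made 36% of its change in bond order. The average of these shares: the two forming and breaking bonds have made 49% of their change in bond order on average. The calculation also gives 0.24 e on C3 and -0.40 e on C2.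

B: Then the energies. Under which convention?

A: The convention is this: energies are given in electronic energy at B3LYP-D3/TZVP in the gas phase, unless something else is named, and a barrier is counted from the reactant as the data set optimised it on its own. The saddle point and the energies, at B3LYP-D3/TZVP, come from the RGD1 data set, which assigned the saddle point to this reaction with a trained classifier and reports no path followed from it at a DFT level; ours, on the data set's geometries, are the bond orders and charges, at B3LYP-D3(BJ)/def2-SVP. The calculation gives a 77.6 kcal/mol barrier in electronic energy at B3LYP-D3/TZVP in the gas phase (above the reactant as the data set optimised it on its own).

B: And between the two sides?

A: The calculation gives a reaction energy of -1.0 kcal/mol in electronic energy at B3LYP-D3/TZVP in the gas phase (between the molecules of the two sides, each as the data set optimised it on its own). For the way back it gives a reverse barrier in electronic energy at B3LYP-D3/TZVP in the gas phase (above the product as the data set optimised it on its own) that comes to 78.6 kcal/mol.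

B: Item by item, then. The barrier?

A: On the barrier: the blind forecast of 45.0 kcal/mol for the barrier in electronic energy at B3LYP-D3/TZVP in the gas phase (above the reactant as the data set optimised it on its own) was 32.6 kcal/mol too low.

B: The position of the transition state?

A: On that: the blind forecast that the transition state would be central holds: this is a central transition state.

B: The two lengths?

A: On the carbon-carbon contact: the blind forecast of 2.10 Å for C3-C2 at the transition state was 0.21 Å too long. On the carbon-nitrogen bond: the forecast of 1.95 Å for N5-C3 was 0.28 Å too long.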